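`C[C:1](C)(/[CH:5]=[CH:2]/c1cccc(C#N)c1)[S:4][C:9]#[N:3]`

C1 carries two methyl groups, the sulfur S4 and the alkene carbon C5. C5 bears one hydrogen and is double-bonded to C2, and C2 holds a benzene ring with a cyano group on it. S4 is joined to C9, and C9 is triple-bonded to N3, so a chain of S4, C9 and N3 runs from sulfur to nitrogen. The step as drawn is `C[C:1](C)(/[CH:5]=[CH:2]/c1cccc(C#N)c1)[S:4][C:9]#[N:3]>>C[C:1](C)=[CH:5][C@H:2](c1cccc(C#N)c1)[N:3]=[C:9]=[S:4]`. As drawn, from left to right, this step is a [3,3]-sigmatropic rearrangement of an allylic cyanate or thiocyanate to an isocyanate or isothiocyanate. On the drawing, N3-C2 forms and S4-C1 breaks in the same step. C5-C2 drops to a single bond and C1-C5 rises to a double bond, which moves the alkene one carbon along, while N3-C9 drops to a double bond and S4-C9 rises to a double bond. The reacting atoms C1, C5, C2, N3, C9 and S4 make a ring of six atoms at the transition state.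

From these structures one would expect C1 to help the sulfur leave. The forecaster reasoned that a tertiary carbon could carry positive charge as S4 departed. It reasoned that the thiocyanate fragment would be a good leaving group, with its charge spread over sulfur, carbon and nitrogen. The forecaster thought the incoming nitrogen only a modest nucleophile, so S4-C1 should break ahead of N3-C2 forming. The two changes should still belong to one concerted event, with no intermediate between them. The forecaster judged the step moderately downhill, so the transition state should lie roughly midway along the path. The forecaster guessed a barrier height with that help from C1 in mind.

Now the calculation. The setting, unless another is named: electronic energy, B3LYP-D3(BJ)/def2-SVP, the gas phase, with a barrier measured from the minimum at the reactant end of the path. Bond orders are Wiberg bond orders in the IAO basis and charges are IAO charges.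

Start with N3-C2 and S4-C1: 25% of the way along the stretch of the path in which the bonds change, the electronic energy at B3LYP-D3(BJ)/def2-SVP in the gas phase lies 9.7 kcal/mol above the minimum at the reactant end of the path; N3-C2 measures 2.67 Å (bond order 0.06), S4-C1 measures 2.44 Å (0.48).

Where does the transition state lie? The transition state comes at 64% of the stretch of the path in which the bonds change. The blind forecast that the transition state would be central holds: judged by how far the bond changes have come at the transition state, 57% on average (under 40% early, over 60% late), the transition state is central; the per cent of the stretch says where it lies on the way, which is another measure.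

How high is that point? The calculation gives a 23.7 kcal/mol barrier above the minimum at the reactant end of the path, in electronic energy at ωB97M-V/def2-TZVP//B3LYP-D3(BJ)/def2-SVP in the gas phase. The path itself has a 14.5 kcal/mol barrier above the minimum at the reactant end of the path, in electronic energy at B3LYP-D3(BJ)/def2-SVP in the gas phase. The blind forecast of 24.0 kcal/mol for the barrier in electronic energy above the minimum at the reactant end of the path at B3LYP-D3(BJ)/def2-SVP in the gas phase lies 9.5 kcal/mol over the calculated value.

Do the two bonds change together, or one after the other? The blind forecast that S4-C1 would change before N3-C2 along the path holds: along the path N3-C2 lags behind S4-C1. In figures, S4-C1 reaches half of its change at 29% of the stretch of the path in which the bonds change, and N3-C2 reaches half of its change at 76% of that stretch. As for the shape of the path, the blind forecast that the path would run in one stage does not hold: the path runs in two stages through a single transition state, with no minimum between them.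

Now N3-C2 and S4-C1 once more: 99% of the way along the stretch of the path in which the bonds change, the electronic energy at B3LYP-D3(BJ)/def2-SVP in the gas phase lies 2.6 kcal/mol above the minimum at the reactant end of the path; N3-C2 measures 1.52 Å (bond order 0.87), S4-C1 measures 3.24 Å (0.01). From the point at 99% of that stretch the energy has 10.4 kcal/mol yet to fall to the minimum at the product end of the path. For the whole step the calculation finds a reaction energy that comes to -7.8 kcal/mol between the minima at the two ends of the path, in electronic energy at B3LYP-D3(BJ)/def2-SVP in the gas phase. With the geometries unchanged, a better level, ωB97M-V/def2-TZVP, gives this step a reaction energy of -1.5 kcal/mol.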